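Which bonds change in the step `c1ncccc1CN1[C@H]([C@@H]([C@H](CC1)c1ccccc1Br)[N+]([O-])=O)c1ccc(O)c(N(C[CH:3]=[CH2:6])C(=O)N)[c:5]1>>c12c(O)ccc([C@H]3[C@@H]([C@H](CCN3Cc3cnccc3)c3c(Br)cccc3)[N+](=O)[O-])[c:5]2[C@H:3]([CH2:6])CN1C(=O)N`, and how high is its barrier? One bond has to be made: C3-C5 forms, joining the radical carbon C5 of the aromatic ring to C3, the inner alkene carbon of the allyl group. Nothing is drawn as breaking outright. C6-C3, a double bond in the reactant, becomes single, and the product carries the unpaired electron on the terminal methylene carbon C6. The drawing shows a five-membered ring closure by an aryl radical onto an allyl group. C5 bears no substituent. One ring neighbour of C5 carries the nitrogen of the urea group, and the other carries the piperidine ring. That urea nitrogen also holds the allyl group, whose methylene carbon links it to C3.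

How long are C3-C5 and C6-C3 at the transition state? For the forming bond, the computation finds a C3-C5 separation of 2.32 Å in the transition structure. For the alkene bond, the optimised structures have a C6-C3 distance of 1.33 Å at the path's reactant end and a C6-C3 distance of 1.34 Å in the transition structure. The new ring carries C3-C5 of length 1.53 Å in the path's last minimum, beside C6-C3 at 1.48 Å in the path's last minimum.

What remains is the energy of the step: how high does the barrier lie, and what is the reaction energy? The structures and energies were obtained with OrbMol v2, which is a neural network potential. For the energies, values are gas-phase electronic energy, counted from the minimum at the start of the path. The ring closure has a barrier that comes to 2.1 kcal/mol. For the whole step, the calculation returns a reaction energy that comes to -31.4 kcal/mol between the path's two minima. One starting conformer stands behind the barrier. The potential approximates ωB97M-V/def2-TZVPD.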